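Let us put both molecules on the board and simply read them. The larger one is `N[C-:4](O)/[NH+:2]=[CH:8]\O`. C4 carries the formal negative charge, and on it sit an amino group and a hydroxyl group. Its neighbour N2 carries the formal positive charge and one hydrogen, and it is drawn with a double bond to C8. C8 in turn holds a hydroxyl group and one hydrogen. So we have three atoms in a row, C4, N2 and C8, with the two carbons at the ends and the charged nitrogen between them. The other molecule is dihydrogen, `[H][H]`, just Ha and Hb.

The product is `N[CH:4](O)[NH:2][CH2:8]O`. Reading across, Ha ends up on C4 and Hb ends up on C8. That means C4-Ha forms, C8-Hb forms, and Ha-Hb breaks. In the product neither formal charge is left, and every bond along the chain is drawn single.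

What do we want to know? Where along the path does the transition state lie? How high is the climb to it? And do the three bond changes come in one stage or in several? We write the questions at the side of the board and leave them open.

Two conventions come next, and then we walk. On the bonds, bond orders are Wiberg bond orders in the IAO basis and charges are IAO charges. On the energies, what follows is electronic energy at B3LYP-D3(BJ)/def2-SVP in the gas phase wherever nothing else is named, with each barrier counted from the complex of the two partners.

We start at the reactant end and look at dihydrogen and at the two gaps between its atoms and the two carbons. In the calculation, at 24% of the stretch of the path in which the bonds change the electronic energy at B3LYP-D3(BJ)/def2-SVP in the gas phase is 6.2 kcal/mol above the complex of the two partners, with C4-Ha at 2.23 Å (bond order 0.09), C8-Hb at 1.90 Å (0.16), Ha-Hb at 0.82 Å (0.82).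

Now the question of the top. As computed, the transition state comes at 42% of the stretch of the path in which the bonds change. Judged by how far the bond changes have come, the transition state is early. The same three bonds are what to look at there: at 42% of the stretch of the path in which the bonds change the electronic energy at B3LYP-D3(BJ)/def2-SVP in the gas phase is 7.2 kcal/mol above the complex of the two partners, with C4-Ha at 2.01 Å (bond order 0.18), C8-Hb at 1.73 Å (0.27), Ha-Hb at 0.89 Å (0.70). For the pair that shares Hb, at the transition state, Ha-Hb and C8-Hb are about equally far along.

How high is that, then? The climb along this path comes out as a 7.2 kcal/mol barrier in electronic energy above the complex of the two partners at B3LYP-D3(BJ)/def2-SVP in the gas phase. On the same geometries a second functional returns an 8.7 kcal/mol barrier in electronic energy above the complex of the two partners at ωB97M-V/def2-TZVP//B3LYP-D3(BJ)/def2-SVP in the gas phase.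

Next comes the shape of the path. Along the path the bonds change in one stage. For each bond we can also mark its midpoint: Ha-Hb is half changed at 61% of the stretch of the path in which the bonds change, C8-Hb is half changed at 62% of that stretch, and C4-Ha is half changed at 68% of that stretch.

What remains is the far side of the top. There we keep our eyes on the two hydrogens, on the distance between them, and on what each has by then with its carbon. Beyond the three midpoints, at 75% of the stretch of the path in which the bonds change the electronic energy at B3LYP-D3(BJ)/def2-SVP in the gas phase is 6.3 kcal/mol below the complex of the two partners, with C4-Ha at 1.60 Å (bond order 0.56), C8-Hb at 1.37 Å (0.68), Ha-Hb at 1.22 Å (0.24).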